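The question is what the step `[H]/N=[CH:8]\[C:6](=[O:2])[N:3](C)CC>>[O+:2]#[C-:6].[H]/N=[CH:8]\[N:3](C)CC` does to N3-C8, which forms, and to C6-C8 and N3-C6, which break, and how high its barrier is. Its class: steps of two public data sets, computed anew, in which bonds between the same elements form, break and change their order in the same pattern.

The reactant, `[H]/N=[CH:8]\[C:6](=[O:2])[N:3](C)CC`, is a tertiary amide. Its carbonyl carbon C6 has three partners: O2 by a double bond, and the amide nitrogen N3 and the imine carbon C8 by single bonds. N3 bears a methyl group and an ethyl group beside C6, and neither group takes part in the step. C8 bears one hydrogen and a double bond to an imine nitrogen, which carries a hydrogen of its own. That nitrogen has no label, and none of its bonds stands among the bonds that change.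

One molecule enters the step and two come out of it, so this is a fragmentation. C6 departs with O2 as its only partner: C6-C8 breaks and N3-C6 breaks. The one new bond between heavy atoms is N3-C8. At the saddle point N3, C6 and C8 form a ring of three atoms, and C6-O2 lies outside it.

The first product is carbon monoxide, `[C-:6]#[O+:2]`, in which C6-O2 is drawn as a triple bond, with a formal negative charge on C6 and a formal positive charge on O2. The second is a formamidine, `[H]/N=[CH:8]\[N:3](C)CC`, in which C8 bears N3 in place of C6, and N3 bears C8 in place of C6.

Counted from the minimum at the reactant end of the path: electronic energies, gas phase, geometries from B3LYP-D3(BJ)/def2-SVP throughout. This step's barrier reads 78.7 kcal/mol at B3LYP/def2-SVP and 78.1 kcal/mol at B3LYP-D3(BJ)/def2-SVP, a move by -0.6 kcal/mol. Among the 58 steps of its class computed alike the median move is -0.6 kcal/mol; between -1.3 kcal/mol and -0.1 kcal/mol lie eight of ten: this step lies inside that span. The barrier at B3LYP/def2-SVP with the class's median added came within 0.7 kcal/mol of the barrier at B3LYP-D3(BJ)/def2-SVP in eight of ten or more of these steps: allow for as much on a next step of the class. For this step too the sum came within the allowance: 78.1 kcal/mol, 0.0 kcal/mol from its barrier at B3LYP-D3(BJ)/def2-SVP; with nothing added the two barriers lie 0.6 kcal/mol apart; this step is one of the 58 steps counted.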